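The forecaster had before it only the drawn structures, the bonds that change, and the level and medium of the calculation; no computed number was available to it. The reactant is `NC(N)C(=O)CC=O`, written with labels as `N[CH:7]([C:5](=O)C[CH:1]=[O:3])[NH2:4]`. C7 carries two amino groups and the acyl carbon C5, and a methylene group links C5 to the aldehyde carbon C1. The products are `[H]/[N:4]=[CH:7]/N` and `O=[C:5]1C[CH:1]1[OH:3]`. To get there, C7-C5 breaks and N4-H4 breaks, while C5-C1 forms and O3-H4 forms. The second product holds a ring of three carbon atoms, one of which belongs to a carbonyl group and one of which bears the hydroxyl group. The atoms N4, H4, O3, C1, C5 and C7 make up the reacting array.

The forecaster reasoned that the lone pair on N4 pushes the acyl group off C7. It pictured C5 swinging onto C1 in the same stroke, with H4 handed across to O3. The forecaster judged the small carbonyl-bearing ring of the product to be costly, and it thought that the amidine fragment would not pay for it. From this it concluded that the transition state should lie late and should look like the products. A step that cuts one carbon-carbon bond while making another in a three-membered ring was expected to carry a high barrier, and the forecaster argued that the cost of the ring would come on top. In a late geometry, C7-C5 should be largely broken. The proton H4 was likewise expected to have left N4 for a good part of its way to O3.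

The geometry comes before the energy. In the reactant minimum the calculation places C7-C5 at 1.55 Å at the reactant end of the path, and the optimised saddle point has C7-C5 at 2.38 Å at the transition state. On this distance, the forecast of 2.20 Å for C7-C5 came out 0.18 Å too short. The second breaking bond is that of the proton. The same two structures show N4-H4 at 1.02 Å at the reactant end of the path and then N4-H4 at 1.08 Å at the transition state. The forecast of 1.30 Å for N4-H4 came out 0.22 Å too long.

How far each bond has come is a matter of bond orders, and a convention is needed: the bond orders are of Wiberg's kind, in the IAO basis and the charges are IAO charges, at B3LYP-D3(BJ)/def2-SVP. Among the breaking bonds, C7-C5 has made 79% of its change in bond order at the transition state, whereas N4-H4 has made 25% of its change in bond order. Among the forming bonds, C5-C1 has made 63% of its change in bond order, and O3-H4 has made 22% of its change in bond order. The computed path adds that along the path C7-C5 changes before N4-H4 and that along the path C5-C1 changes before O3-H4. Over the whole set, on average the four forming and breaking bonds stand at 47% of their change in bond order at the transition state. As to where the saddle point lies, the blind forecast that the transition state would be late does not hold: this is a central transition state.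

There remains the energy, and its convention is stated once: barriers are counted from the minimum at the reactant end of the path; unless something else is named they are given in electronic energy, in the gas phase, at ωB97M-V/def2-TZVP//B3LYP-D3(BJ)/def2-SVP. The step is computed to have a reaction energy in electronic energy between the minima at the two ends of the path at ωB97M-V/def2-TZVP//B3LYP-D3(BJ)/def2-SVP in the gas phase that comes to 28.7 kcal/mol. For the climb to the saddle point the calculation gives a barrier in electronic energy above the minimum at the reactant end of the path at ωB97M-V/def2-TZVP//B3LYP-D3(BJ)/def2-SVP in the gas phase that comes to 64.5 kcal/mol. Against this value, the blind forecast of 52.0 kcal/mol for the barrier in electronic energy above the minimum at the reactant end of the path at ωB97M-V/def2-TZVP//B3LYP-D3(BJ)/def2-SVP in the gas phase came out 12.5 kcal/mol too low.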